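What changes in the step `C[Si:3](C)(C)[N:8]1CC[C@H](CC#N)[C:6]1=[O:1]>>C[Si:3](C)(C)[O:1][C:6]1=[N:8]CC[C@@H]1CC#N`, and where does this step stand in its class? Si3-O1 has to form and Si3-N8 has to break. As drawn, from left to right, this step is a 1,3-shift of a silyl group from nitrogen to oxygen. On the left stands a five-membered lactam, a ring of N8, C6 and three further carbons. C6 is the carbonyl carbon, doubly bonded to O1 and singly bonded to N8. N8 bears the trimethylsilyl group, in which Si3 carries three methyl groups. The ring carbon next to C6 bears a cyanomethyl group and one hydrogen, and two methylene groups lead from it back to N8. On the right stands a cyclic silyl imidate. O1 is singly bonded to C6 and to Si3. N8 has two neighbours, C6 and a ring methylene carbon, and it bears neither silicon nor hydrogen. N8-C6 rises to a double bond and C6-O1 drops to a single bond. The two molecules are isomers, and neither carries a formal charge. Both levels are run on one set of geometries, from B3LYP-D3(BJ)/def2-SVP; reaction energies are differences between the reactant and the product, each at its lowest located minimum; the energies are electronic, in the gas phase. From M06-2X/def2-TZVP to ωB97M-V/def2-TZVP this step's reaction energy goes from 3.7 kcal/mol to 4.1 kcal/mol; that is a shift of +0.4 kcal/mol. Within the class, over 201 counted steps, the same change of level shifts the reaction energy by +1.0 kcal/mol in the median, by +0.6 kcal/mol to +1.4 kcal/mol in eight of ten; this step is among those counted and lies under that span. On a further step of the class, its reaction energy at M06-2X/def2-TZVP plus 1.0 kcal/mol stands for the one at ωB97M-V/def2-TZVP, with a margin of 0.4 kcal/mol (how far that span reaches from its median); the margin is on the shift between the two levels alone, not on how accurate either level is. For this step the rule yields 3.7 kcal/mol plus 1.0 kcal/mol, that is 4.7 kcal/mol; the calculation at ωB97M-V/def2-TZVP has 4.1 kcal/mol, 0.6 kcal/mol away, outside the margin; if the 1.0 kcal/mol is left out, the gap comes to 0.4 kcal/mol, which is less: this step fares better without the rule.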